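Start with what sits at the reacting atoms in `C/[CH:6]=[C:3](/C)N.N[CH2:7][CH:8]=O>>C[C@@H:6]([CH:8]=O)[C@:3](C)(N)[CH2:7]N`. C3 carries an amino group and a methyl group and is double-bonded to C6, which carries a methyl group and one hydrogen; as drawn, the two methyl groups lie trans across that double bond. In the second molecule, C8 is an aldehyde carbon with its oxygen and one hydrogen, and C7 beside it is a methylene carbon with an amino group on it. The step joins these two molecules into one. What is called its class here: steps of two public data sets, computed anew, whose bonds form, break and change in order between the same elements and in the same pattern as this one's.

Here the changes lie among four carbons: C3, C6, C7 and C8. C7-C8, the single bond that holds the second molecule's two ends to each other, breaks. C7-C3 forms. C8-C6 forms. C3-C6 drops to a single bond. Two carbon-carbon bonds form and one breaks in the same step, and at the saddle point the reacting atoms form a ring of four atoms. Both nitrogens and the oxygen stay out of the bond changes: each amino group stays on its carbon, and the aldehyde group stays whole.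

The starting molecules hold no ring as drawn, and the product `C[C@@H:6]([CH:8]=O)[C@:3](C)(N)[CH2:7]N` is open-chain too. In it, C3 now bears the aminomethyl arm through C7, beside its methyl and amino groups. C6 now bears the aldehyde group through C8, beside its methyl group and its hydrogen. C3 and C6 are both stereocentres, each drawn with a defined configuration.

Barriers from the separated molecules, in electronic energy, in the gas phase, on geometries optimised at B3LYP-D3(BJ)/def2-SVP. At M06-2X/def2-TZVP this step's barrier is 48.0 kcal/mol, at ωB97M-V/def2-TZVP 48.0 kcal/mol: a move by 0.0 kcal/mol. Among the 189 steps of its class computed alike the median move is +0.1 kcal/mol; between -1.0 kcal/mol and +1.5 kcal/mol lie eight of ten: this step lies inside that span. The class's median move, +0.1 kcal/mol, is small: what counts on a next step of this class computed alike is the allowance: the barrier at M06-2X/def2-TZVP with the median added came within 1.4 kcal/mol of the barrier at ωB97M-V/def2-TZVP in eight of ten or more of these steps. On this step itself 48.0 kcal/mol with the median added gives 48.1 kcal/mol, 0.1 kcal/mol from the 48.0 kcal/mol at ωB97M-V/def2-TZVP: within that allowance; with nothing added the two barriers lie 0.0 kcal/mol apart; this step is itself among the 189 steps counted.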